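The bonds at issue in `C[C:8]1=[C:4](c2ccco2)[CH2:1]O[CH2:5]1>>C[c:8]1[c:4](-c2ccco2)[cH:1]o[cH:5]1.[H][H]` are H1-H5, H1-C1 and C5-H5. As drawn, from left to right, this step is a loss of dihydrogen from a five-membered ring (a 1,4-elimination across the ring). The reactant is a dihydrofuran whose ring double bond is C4-C8. C4 carries a furyl group, attached through the carbon next to that group's oxygen, and C8 carries a methyl group. C1 and C5 are the ring's two methylene carbons, and the ring oxygen stands between them. Each bears two hydrogens and no other substituent; H1 is one of the pair on C1, and H5 is one of the pair on C5. On the product side stand two molecules. One is a furan with the furyl group on C4 and the methyl group on C8, its ring joined to the furyl ring by a single bond; the other is dihydrogen. H1-H5 is the new bond, the one bond of that dihydrogen molecule. H1-C1 and C5-H5 are gone, and C1 and C5 each bear one hydrogen on the product side. In the product drawn with localised bonds, C1-C4 rises to a double bond, C8-C5 rises to a double bond, and C4-C8 drops to a single bond. Everything here is at B3LYP-D3(BJ)/def2-SVP in the gas phase, the geometries and harmonic frequencies too; in this class one molecule becomes two; both reaction energies are taken between the separate, relaxed molecules of the two sides, the reactant side's energy being taken off the product side's; each species counts as an ideal gas at 1 atm, 298.15 K. This step's reaction energy: 15.3 kcal/mol in electronic energy, 1.6 kcal/mol in free energy; the correction is -13.7 kcal/mol. By itself the entropy term is -7.7 kcal/mol: each of the two products has translation and rotation of its own, where the one reactant had a single share; the rest of the correction, -6.0 kcal/mol, is zero-point energy and thermal enthalpy. Taking every class together, over 8,144 computed steps in which one molecule becomes two, none larger than 24 non-hydrogen atoms, -15.1 kcal/mol is the median correction, and from -17.1 kcal/mol to -13.3 kcal/mol lie four in five; so a step of no known class is estimated by its electronic reaction energy less 15.1 kcal/mol, with 2.0 kcal/mol as the margin. That margin comes from the steps counted, most of which lose a small molecule, and does not hold for every class: many steps that split a molecule take off about 18 kcal/mol. Narrowed to this class (210 counted steps) the median correction is -14.7 kcal/mol and four in five fall between -15.8 kcal/mol and -14.0 kcal/mol; this step's own correction lies over that range. With the class known, take 14.7 kcal/mol off a further step's electronic reaction energy to get the one in free energy, with a margin of 1.1 kcal/mol, as far as that range reaches from the median; what the margin covers is the correction's spread, not the error of a reaction energy. On this step the coarser rule gives 0.2 kcal/mol against 1.6 kcal/mol computed: 1.4 kcal/mol apart, inside the coarser rule's margin of 2.0 kcal/mol. The class's rule yields 15.3 kcal/mol less 14.7 kcal/mol, that is 0.6 kcal/mol, and leaves 1.0 kcal/mol to the computed 1.6 kcal/mol: inside the class's margin of 1.1 kcal/mol; the nearer estimate is the class's; a step beyond the end of the class's range that lies nearer the median can still lie inside the class's margin, which is that range's longer side.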